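`CN(C)[CH2:8][CH2:1][N+:6](C)(C)[O-:7]`

A dimethylamino group sits on C8 in `CN(C)[CH2:8][CH2:1][N+:6](C)(C)[O-:7]`, and C8 also carries the hydrogen H8 and one further hydrogen. Its neighbour C1 is a methylene carbon, and the other bond from C1 goes to N6. N6 carries two methyl groups and the oxygen O7, which makes it the nitrogen of an amine oxide; as drawn, N6 has a formal plus charge and O7 a formal minus charge. This one molecule therefore holds two nitrogens on a two-carbon chain: a neutral tertiary amine nitrogen on C8 and the charged nitrogen N6 on C1.

The reaction as drawn is `CN(C)[CH2:8][CH2:1][N+:6](C)(C)[O-:7]>>CN(C)[CH:8]=[CH2:1].C[N:6](C)[OH:7]`.

As drawn, from left to right, this step is a Cope elimination.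

There is one molecule on the left and no second reagent. The hydrogen that changes partners does not sit on C1, the carbon that bears N6; H8 sits on the neighbouring carbon, C8, the one with the dimethylamino group. The H8-C8 bond breaks and the H8-O7 bond forms. The C1-N6 bond breaks as well, and the C8-C1 bond rises to a double bond. That makes two bonds broken and one new bond to hydrogen, all in the same step. The dimethylamino nitrogen and its two methyl groups take no part in these changes, and neither do the two methyl groups on N6.

Two molecules stand on the right. One is the enamine `[CH2:1]=[CH:8]N(C)C`, whose new double bond ends in a methylene group at C1 and carries the dimethylamino group at C8. The other is the hydroxylamine `C[N:6](C)[OH:7]`, in which N6 is neutral and O7 now bears the former H8.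

In this class one molecule passes through the saddle point; level, geometries and harmonic frequencies: B3LYP-D3(BJ)/def2-SVP, gas phase; both barriers count from the reactant at its lowest located minimum.

Zero-point energy is what a molecule's vibrations keep at absolute zero; a barrier takes in its change from starting point to saddle point.

In electronic energy 20.1 kcal/mol, with zero-point energy 15.5 kcal/mol: this reaction's correction comes to -4.6 kcal/mol.

In the 63 reactions counted for this class the median correction is -4.3 kcal/mol, four in five from -4.8 kcal/mol to -3.5 kcal/mol.

For a further reaction of the class: its electronic barrier less 4.3 kcal/mol, margin 0.8 kcal/mol: enough in at least four of five counted reactions.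

20.1 kcal/mol less 4.3 kcal/mol leaves 15.8 kcal/mol; computed: 15.5 kcal/mol; the gap, 0.3 kcal/mol, lies inside the margin. With the geometries unchanged, a better level, ωB97M-V/def2-TZVP, gives this step an electronic barrier of 27.9 kcal/mol.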